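The first reaction is drawn as `O=[C:5]1CC[CH2:10][CH2:2]1>>O=[CH:5]CC[CH:10]=[CH2:2]`, and the second reaction as `C([C:7]#[CH:6])[CH2:8][NH:9][CH:4]=[O:12]>>[H]/[N:9]=[CH:4]\[O:12][CH:6]=[C:7]1C[CH2:8]1`.

The first reaction takes a ring apart. What goes in is cyclopentanone, a ring of five carbon atoms with the carbonyl group on C5. C2 is the ring methylene carbon next to C5, C10 is the ring methylene carbon next to C2, and two further methylene groups lead from C10 back to C5. Every hydrogen of the reactant sits on a ring methylene group, and H10 is one of the two on C10. The ring opens where C5-C2 breaks. In the same step C10-H10 breaks and C5-H10 forms: H10 passes from C10 to the carbonyl carbon. C10-C2 rises to a double bond. At C5 the ring neighbour C2 is replaced by H10, and at C10 the place of H10 is taken by the second bond to C2. C2 keeps both of its hydrogens. At the transition state the reacting atoms C5, C2, C10 and H10 form a ring of four atoms. The two unlabelled methylene groups stay out of the bond changes and end as the link between C5 and C10. What stands at the end is an open chain with an aldehyde group at one terminus, built on C5, and a terminal alkene at the other, built on C10 and C2. The carbon-oxygen double bond is there on both sides, in a ketone at the start and in an aldehyde at the end.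

The level is ωB97M-V/def2-TZVP on geometries from B3LYP-D3(BJ)/def2-SVP in the gas phase throughout; each barrier is counted from the minimum at the reactant end of the path. Temperature 298.15 K; zero-point and thermal terms from a frequency calculation at B3LYP-D3(BJ)/def2-SVP.

The barrier of the first reaction, kind by kind, in kcal/mol: 94.9 (electronic energy), 91.2 (with zero-point energy), 91.0 (enthalpy), 91.2 (free energy, harmonic, 1 atm), 91.1 (free energy, low modes after Grimme, 1 M).

The second reaction starts from an open chain. Its reactant is a formamide whose nitrogen N9 bears a hydrogen and a chain of four carbon atoms ending in a terminal alkyne. Along the chain stand C8 on the nitrogen, an unlabelled methylene group, and then C7 and C6 of the triple bond. The formyl carbon C4 is joined to N9 and carries O12 as its carbonyl oxygen. Hydrogens sit on C4, N9, C8, C6 and the unlabelled methylene group, and each of them stays on its atom. Two bonds form and one breaks. C8-C7 forms and closes a three-membered ring of C7, C8 and the unlabelled methylene group. O12-C6 forms, joining the oxygen to the end of the alkyne. N9-C8 breaks, which cuts the nitrogen away from the chain. C4-N9 rises to a double bond, O12-C4 drops to a single bond, and C7-C6 drops from a triple to a double bond. At the transition state the reacting atoms C8, C7, C6, O12, C4 and N9 form a ring of six atoms. C8 has N9 as its neighbour at the start and C7 at the end. In the product, C4 carries its hydrogen, a double bond to N9 and a single bond to O12; O12 leads on to C6, and C6 is doubly bonded to C7, a corner of the cyclopropane ring.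

From electronic energy to free energy, the second reaction's barrier in kcal/mol reads 98.5 (electronic energy), 96.0 (zero-point energy added), 95.7 (enthalpy), 96.8 (free energy, harmonic, 1 atm), 96.5 (free energy, low modes after Grimme, 1 M).

A move of the standard state from 1 atm to 1 M changes neither free-energy barrier: one species goes in and one saddle point comes out in each reaction. What is left of the last step once the standard state is set aside, -0.1 in the first reaction and -0.3 kcal/mol in the second, is the low modes' treatment after Grimme.

Both drawings hold a carbonyl group at the start and a carbon-carbon double bond at the end. In the first reaction a ring opens, and in the second reaction a ring closes. The first reaction breaks two bonds and forms one; the second reaction forms two and breaks one. The product of the first reaction keeps a carbonyl group, and the product of the second reaction has none. Nitrogen stands in the second reaction alone. Side by side, the two reactions part at the atoms whose bonds change: one or more of the bonds that form or break in the first reaction end at a hydrogen atom, in the second reaction none does; both start from one molecule and end as one; the two are paired because their electronic barriers lie within 5.0 kcal/mol, their heavy atoms within three, they share no molecule and are not of one class.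

The second reaction's barrier is the higher in both: by 3.6 kcal/mol in electronic energy and by 5.4 kcal/mol in free energy (low modes after Grimme, 1 M), a gap wider by 1.8 kcal/mol. Step by step, the first reaction's barrier less the second's changes by -1.2 with zero-point energy, by +0.1 on the way to enthalpy, by -0.9 on the way to free energy and by +0.2 kcal/mol in the last step; a plus raises the first reaction's barrier against the second's. The largest of the four parts is that of zero-point energy; that step leads in 74 of every 100 pairs of this kind (a hydrogen at the changing bonds in one reaction alone; both from one molecule to one) chosen as this one is, computed alike, in which one step leads at all. Zero-point energy shifts the first reaction's barrier by -3.7 and the second reaction's by -2.5 kcal/mol; the lower of the two steps is the first reaction's.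

C10-H10 sits on the ring of cyclopentanone, at the methylene carbon next to C2, and it is a bond that breaks in the step. As drawn, the first reaction starts with eight bonds to hydrogen, the second with seven. Above 2,500 cm-1 the first reaction has eight modes in the reactant and seven at the saddle point, the second seven and seven; in both the first count equals the number of bonds to hydrogen atoms; the first reaction has one such mode fewer at its saddle point and one bond to hydrogen that breaks, C10-H10; the second reaction has none fewer and none that breaks. The modes above 2,500 cm-1 move the first reaction's barrier by -4.1 and the second's by +0.4 kcal/mol: the first reaction's part is the lower; all other modes together move the first's by +0.4 and the second's by -2.9 kcal/mol. In this pair, as in 79 of 100 of its kind, the lower zero-point step is that of the reaction with a hydrogen among the atoms whose bonds form or break; here every pair of the kind is counted, whichever step leads, and only the two zero-point steps are compared. Stretches of bonds to hydrogen make up the modes above 2,500 cm-1; the first reaction's saddle point has one such stretch fewer than the reactant, that of the bond to hydrogen that breaks, and that stretch's zero-point energy comes off the barrier; of the gap of 4.5 kcal/mol that the modes above 2,500 cm-1 put between the two zero-point steps, all other modes together close 3.3 kcal/mol again.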